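`N[c:9]1[cH:4]c(O)[nH:8][cH:1]1`

Question: how does the shift of H4 from C4 to C9 in `Nc1c[nH]c(O)c1` run along its path, where does its transition state lie, and how high is the barrier?

The answer starts from the structures as drawn. The reactant, with labels `N[c:9]1[cH:4]c(O)[nH:8][cH:1]1`, is a five-membered ring that holds one nitrogen, N8, which carries a hydrogen. C9 bears the amino group. Its ring neighbours are C4, which carries H4, and C1, which carries a hydrogen of its own and is bonded to N8. The remaining ring carbon stands between C4 and N8 and bears the hydroxyl group. In the product `N[C@H:9]1[C-:4]=C(O)[NH:8][CH+:1]1` the hydrogen has moved: C4-H4 breaks and C9-H4 forms. C9 then has four single bonds, C4 is drawn with a negative formal charge and C1 with a positive one. The three reacting atoms C4, H4 and C9 make a three-membered ring at the transition state.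

What would one expect from these structures alone? The forecaster reasoned that the product gives up the cyclic conjugation of the ring and separates charge between C4 and C1. It reasoned that such a product should lie high above the reactant, so the transition state should come late. The forecaster thought that a hydrogen bridging two neighbouring carbons would overlap poorly with both, and it expected the amino group to give only slight relief, so the barrier should be very large. The forecaster argued that H4 would need to be freed from C4 before it could bond to C9, so that C4-H4 should change before C9-H4. It expected continuous motion through a single transition state, with no resting place on the way.

Now the path itself, from the reactant end. Two conventions apply: what follows is electronic energy at B3LYP-D3(BJ)/def2-SVP in the gas phase wherever nothing else is named, with each barrier counted from the minimum at the reactant end of the path, and charges are IAO charges and bond orders are Wiberg bond orders in the IAO basis. The thing to look at near the start is where H4 stands between its two carbons: 23% into the stretch of the path in which the bonds change, the electronic energy at B3LYP-D3(BJ)/def2-SVP in the gas phase stands at 61.3 kcal/mol above the minimum at the reactant end of the path; C9-H4 is 1.57 Å long (bond order 0.12), C4-H4 is 1.17 Å long (0.77). The next thing to look at is the same pair of bonds at the product end of the stretch: 99% into that stretch the energy stands at 78.6 kcal/mol; C9-H4 is 1.14 Å long (bond order 0.78), C4-H4 is 1.88 Å long (0.06).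

Where does the summit lie between these two points? According to the calculation, the transition state comes at 70% of the stretch of the path in which the bonds change. On its position, the blind forecast that the transition state would be late holds: judged by how far the bond changes have come, the transition state is late.

Do the two bonds to H4 change one after the other? The calculation finds that C4-H4 is half changed at 47% of the stretch of the path in which the bonds change, and that C9-H4 is half changed at 50% of that stretch. At the summit, C4-H4 and C9-H4 are about equally far along at the transition state. On the sequence, the blind forecast that C4-H4 would change before C9-H4 along the path stays open: the calculation does not settle it. On the shape of the path, the forecast that the path would run in one stage holds: the path has a single stage.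

How high is the summit? The calculation gives an 80.3 kcal/mol barrier in electronic energy above the minimum at the reactant end of the path at B3LYP-D3(BJ)/def2-SVP in the gas phase. On the same geometries the second level gives a 78.1 kcal/mol barrier in electronic energy above the minimum at the reactant end of the path at ωB97M-V/def2-TZVP//B3LYP-D3(BJ)/def2-SVP in the gas phase. As for the height, the blind forecast of 72.0 kcal/mol for the barrier in electronic energy above the minimum at the reactant end of the path at B3LYP-D3(BJ)/def2-SVP in the gas phase came out 8.3 kcal/mol too low.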